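I write the step down and look at it: `C[C:4](=O)[O:6]/[CH:1]=[CH:2]\[C:7](c1cccc(F)c1)=[O:8]>>C[C:4](=O)[O:8]/[C:7](c1cccc(F)c1)=[CH:2]\[CH:1]=[O:6]`. The forecaster thought that O8 should reach back to C4 across the cis double bond. As drawn, from left to right, this step is a 1,5-shift of an acyl group between the two oxygens of an enol ester of a 1,3-dicarbonyl compound.

I read the left side atom by atom. C4 is the acetyl carbon and sits on O6. O6 sits on C1, and C1 is double-bonded to C2. C2 is joined to C7, the ketone carbon, and C7 carries O8 and the fluorinated ring. Now the right side. C4 sits on O8, C7 is double-bonded to C2, and C1 is an aldehyde carbon bearing O6. That fixes the changes, and I commit to them. O8-C4 forms and O6-C4 breaks. C7-C2 and C1-O6 rise to double bonds. O8-C7 and C2-C1 drop to single bonds.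

How hard is this step? The forecaster judged the ketone oxygen a modest nucleophile. In the forecaster's view the ester carbon would be only moderately electrophilic. The forecaster reasoned that closing the ring should cost little entropy with the atoms already held close. The forecaster thought the remote fluorine should slightly lower the electron density on O8 and should marginally raise the barrier. From those judgements the forecaster reasoned toward a figure for the barrier.

What about the geometry? The forecaster reasoned that reactant and product would be of one type. The step should then be close to thermoneutral. The transition state should then be roughly symmetric. Its two carbon-oxygen bonds at C4 would be of similar length and each much longer than a normal single bond. The forecaster expected O8-C4 to be slightly longer than O6-C4, given the place of the aryl group in the product. The forecaster expected the transition state to lie centrally.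

I put that aside and go to the calculation, one question at a time. I fix the terms for every energy: the level is ωB97M-V/def2-TZVP//B3LYP-D3(BJ)/def2-SVP in the gas phase and the energies are given in free energy (low modes after Grimme, 1 atm), unless something else is named; a barrier is counted from the minimum at the reactant end of the path.

How high is the climb? The computed step has a 14.8 kcal/mol barrier in free energy (low modes after Grimme, 1 atm) above the minimum at the reactant end of the path at ωB97M-V/def2-TZVP//B3LYP-D3(BJ)/def2-SVP in the gas phase. The blind forecast of 29.0 kcal/mol for the barrier in free energy (low modes after Grimme, 1 atm) above the minimum at the reactant end of the path at ωB97M-V/def2-TZVP//B3LYP-D3(BJ)/def2-SVP in the gas phase was 14.2 kcal/mol too high. For the whole step I take a reaction energy in free energy (low modes after Grimme, 1 atm) between the minima at the two ends of the path at ωB97M-V/def2-TZVP//B3LYP-D3(BJ)/def2-SVP in the gas phase that comes to 0.2 kcal/mol.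

What kind of point is the top? The optimised transition state has a single imaginary frequency of 388i cm-1. The path runs in one stage.

Now the bonds at C4. I start at the reactant end of the path, with an O6-C4 distance of 1.40 Å at the reactant end of the path. The saddle point then shows an O6-C4 distance of 1.77 Å at the transition state. The forecast of 1.88 Å for O6-C4 was 0.11 Å too long, which counts as a hit.

I take the new bond next. The calculation places an O8-C4 distance of 1.76 Å. The forecast of 1.95 Å for O8-C4 was 0.19 Å too long. At the product end of the path I read an O8-C4 distance of 1.40 Å at the product end of the path. Side by side, O8-C4 at the transition state, 1.76 Å, and O6-C4, 1.77 Å, are about the same.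

Lengths alone leave me short of the electrons, so I fix the terms for those as well: charges are IAO charges and bond orders are Wiberg bond orders in the IAO basis, at B3LYP-D3(BJ)/def2-SVP. On the acetyl carbon I set a charge of 0.55 e on C4 at the reactant end of the path beside a charge of 0.55 e on C4 at the transition state. On the oxygen that leaves I set a charge of -0.32 e on O6 at the reactant end of the path beside a charge of -0.38 e on O6 at the transition state. On the oxygen that arrives I set a charge of -0.44 e on O8 at the reactant end of the path beside a charge of -0.40 e on O8 at the transition state.

Then the bond orders. At C4 the calculation has an O8-C4 bond order of 0.45 and an O6-C4 bond order of 0.45. Along the carbon chain and its oxygens I find a C7-C2 bond order of 1.32 and a C1-O6 bond order of 1.44. The remaining pair shows an O8-C7 bond order of 1.39 and a C2-C1 bond order of 1.39.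

How far have the bonds at C4 come? O8-C4 stands at 47% of its change in bond order. O6-C4 stands at 53% of its change in bond order. The two forming and breaking bonds have made 50% of their change in bond order on average.

That leaves the position of the saddle point on the path. The blind forecast that the transition state would be central holds: the saddle point is central.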